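Let us look at what we have on the board: `C[N+:9](=[CH2:6])[N-:3]C(=O)C(F)(F)F.C/[CH:4]=[CH:2]/CO>>C[N:9]1[CH2:6][C@H:2](CO)[C@@H:4](C)[N:3]1C(=O)C(F)(F)F`. On the left partner, N3 carries the trifluoroacetyl group and is joined to N9. N9 bears a methyl group, and C6 is a methylene end joined to N9. On the alkene, C4 carries a methyl group and C2 carries a hydroxymethyl group.

As drawn, from left to right, this step is a 1,3-dipolar cycloaddition of an azomethine imine to an alkene.

We can read the bookkeeping straight off the drawing. Two bonds form, C6-C2 and N3-C4. C6-N9 drops to a single bond, and C2-C4 drops to a single bond. The product is a five-membered ring that holds both nitrogens.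

How high should the climb be? From the structures one would expect the trifluoroacetyl group to draw the lone pair of N3 into its carbonyl. The forecaster reasoned that this would stabilise the dipole and make N3 a poorer nucleophile. It thought the barrier would go up relative to a bare azomethine imine. The forecaster judged the alkene electronically ordinary, with neither substituent a strong activating group. Its estimate of the barrier should rest on that pairing of a stabilised dipole with an unactivated alkene. One pi bond of each partner becoming a sigma bond should release energy, and the forecaster expected the lost delocalisation into the trifluoroacetyl group to trim that release.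

Before any energy goes on the board, we fix our terms: the setting, unless another is named: electronic energy, ωB97M-V/def2-TZVP//B3LYP-D3(BJ)/def2-SVP, the gas phase, with a barrier measured from the separated molecules. For the climb itself, the calculation arrives at a barrier of 12.2 kcal/mol at ωB97M-V/def2-TZVP//B3LYP-D3(BJ)/def2-SVP in the gas phase, in electronic energy, above the separated molecules. The blind forecast of 20.0 kcal/mol for the barrier in electronic energy above the separated molecules at ωB97M-V/def2-TZVP//B3LYP-D3(BJ)/def2-SVP in the gas phase lies 7.8 kcal/mol over the calculated value.

Now we ask where the count starts. We can also begin from the pair already sitting at the reactant end of the path. There we find a barrier of 17.0 kcal/mol at ωB97M-V/def2-TZVP//B3LYP-D3(BJ)/def2-SVP in the gas phase, in electronic energy, above the complex of the two partners. Counted from the complex of the two partners the barrier in electronic energy at B3LYP-D3(BJ)/def2-SVP in the gas phase is 7.5 kcal/mol higher than counted from the separated molecules. Keep basis-set superposition in mind: with a double-zeta basis, partners that sit close use each other's basis functions, so the complex and the saddle point both come out a few kcal/mol too low relative to the separated molecules.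

Next we keep the structures and change the method. Keeping the structures of the saddle point and of the minima on both sides as B3LYP-D3(BJ)/def2-SVP gave them, the barrier in electronic energy above the separated molecules in the gas phase is 5.7 kcal/mol at B3LYP-D3(BJ)/def2-SVP, 5.3 kcal/mol at PBE0-D3(BJ)/def2-SVP, 13.1 kcal/mol at ωB97X-D/def2-TZVP and 12.2 kcal/mol at ωB97M-V/def2-TZVP. We take two of these comparisons one at a time. In electronic energy in the gas phase, the change from B3LYP-D3(BJ)/def2-SVP to PBE0-D3(BJ)/def2-SVP//B3LYP-D3(BJ)/def2-SVP moves the barrier, counted from the separated molecules, by 0.4 kcal/mol: the two values count as about the same. In electronic energy in the gas phase, the change from B3LYP-D3(BJ)/def2-SVP to ωB97X-D/def2-TZVP//B3LYP-D3(BJ)/def2-SVP raises the barrier, counted from the separated molecules, by 7.4 kcal/mol.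

Last come the solvent shifts. The barrier, counted from the separated molecules, rises by 2.6 kcal/mol on the way from the gas phase into a conductor-like polarizable continuum model of acetonitrile, at B3LYP-D3(BJ)/def2-SVP, in electronic energy, and the barrier, counted from the separated molecules, rises by 2.5 kcal/mol on the way from the gas phase into the SMD (solvation model based on density) continuum model of acetonitrile, at B3LYP-D3(BJ)/def2-SVP, in electronic energy. The other medium comes next: the barrier, counted from the separated molecules, rises by 1.5 kcal/mol on the way from the gas phase into a conductor-like polarizable continuum model of toluene, at B3LYP-D3(BJ)/def2-SVP, in electronic energy, and the barrier, counted from the separated molecules, rises by 1.5 kcal/mol on the way from the gas phase into the SMD (solvation model based on density) continuum model of toluene, at B3LYP-D3(BJ)/def2-SVP, in electronic energy.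

Where does the step lead? The step has a reaction energy of -48.5 kcal/mol at ωB97M-V/def2-TZVP//B3LYP-D3(BJ)/def2-SVP in the gas phase, in electronic energy, between the separate, relaxed molecules of the two sides. The blind forecast of -33.0 kcal/mol for the reaction energy in electronic energy between the separate, relaxed molecules of the two sides at ωB97M-V/def2-TZVP//B3LYP-D3(BJ)/def2-SVP in the gas phase lies 15.5 kcal/mol over the calculated value. The path shows a reaction energy of -37.1 kcal/mol at ωB97M-V/def2-TZVP//B3LYP-D3(BJ)/def2-SVP in the gas phase, in electronic energy, between the minima at the two ends of the path. The geometry's own method shows a reaction energy of -33.3 kcal/mol at B3LYP-D3(BJ)/def2-SVP in the gas phase, in electronic energy, between the minima at the two ends of the path.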